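Start with the bonds, and keep the labelled reaction in front of you: `[CH:4]#[N+:2][O-:5].CO[C:9]1=[CH:1]CCCC1=O>>CO[C@:9]12C(=O)CCC[C@H:1]1[CH:4]=[N:2][O:5]2`. C4-C1 forms and O5-C9 forms. Nothing in the drawing has to break outright. What else changes as drawn? C4-N2 drops to a double bond, and C1-C9 drops to a single bond.

Who brings which atoms? The small molecule `[CH:4]#[N+:2][O-:5]` brings the chain C4, N2, O5, with the formal positive charge on N2 and the formal negative charge on O5. The ring ketone `CO[C:9]1=[CH:1]CCCC1=O` brings C1 and C9. Look at C9: it carries the methoxy group and sits next to the carbonyl carbon. C1 carries one hydrogen. In the product `CO[C@:9]12C(=O)CCC[C@H:1]1[CH:4]=[N:2][O:5]2` you find C9 bonded to O5 and C1 bonded to C4, so a new ring is fused onto the six-membered carbocycle.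

At the saddle point the reacting atoms form a ring of five atoms: C4, N2, O5, C9, C1.

Now the questions for today. How high is the barrier of this step? And how does that number differ when you keep the structures and change only the level that evaluates them? We need a convention before any energy appears: barriers are counted from the separated molecules; unless something else is named they are given in electronic energy, in the gas phase, at B3LYP-D3(BJ)/def2-SVP.

That level is also the one at which the saddle point and the minima were optimised. Every other level here is a single point on those structures. For the barriers of this step, keeping the structures of the saddle point and of the minima on both sides as B3LYP-D3(BJ)/def2-SVP gave them, the barrier in electronic energy above the separated molecules in the gas phase is 5.3 kcal/mol at B3LYP-D3(BJ)/def2-SVP, 8.7 kcal/mol at B3LYP-D3(BJ)/def2-TZVP, 6.4 kcal/mol at PBE0-D3(BJ)/def2-SVP, 9.5 kcal/mol at PBE0-D3(BJ)/def2-TZVP and 11.7 kcal/mol at ωB97X-D/6-311+G(d,p).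

What about the energy of the reaction itself? With the geometry's own level you get a -41.3 kcal/mol reaction energy in electronic energy between the separate, relaxed molecules of the two sides at B3LYP-D3(BJ)/def2-SVP in the gas phase. Keep that functional, change the basis set, and you get a -36.8 kcal/mol reaction energy in electronic energy between the separate, relaxed molecules of the two sides at B3LYP-D3(BJ)/def2-TZVP//B3LYP-D3(BJ)/def2-SVP in the gas phase. Turn to the next name and you find a -47.6 kcal/mol reaction energy in electronic energy between the separate, relaxed molecules of the two sides at PBE0-D3(BJ)/def2-SVP//B3LYP-D3(BJ)/def2-SVP in the gas phase. Its partner gives a -44.3 kcal/mol reaction energy in electronic energy between the separate, relaxed molecules of the two sides at PBE0-D3(BJ)/def2-TZVP//B3LYP-D3(BJ)/def2-SVP in the gas phase. The remaining level gives a -45.9 kcal/mol reaction energy in electronic energy between the separate, relaxed molecules of the two sides at ωB97X-D/6-311+G(d,p)//B3LYP-D3(BJ)/def2-SVP in the gas phase.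

Now the shifts of the barrier against the geometry's own level, in the same order. Set against B3LYP-D3(BJ)/def2-SVP, B3LYP-D3(BJ)/def2-TZVP//B3LYP-D3(BJ)/def2-SVP raises the barrier, counted from the separated molecules, by 3.4 kcal/mol, both in electronic energy in the gas phase. Set against B3LYP-D3(BJ)/def2-SVP, PBE0-D3(BJ)/def2-TZVP//B3LYP-D3(BJ)/def2-SVP raises the barrier, counted from the separated molecules, by 4.2 kcal/mol, both in electronic energy in the gas phase. Set against B3LYP-D3(BJ)/def2-SVP, ωB97X-D/6-311+G(d,p)//B3LYP-D3(BJ)/def2-SVP raises the barrier, counted from the separated molecules, by 6.3 kcal/mol, both in electronic energy in the gas phase.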